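Here are the bonds you have to make and break; read them off `CC(C)([N+](=O)[O-])[C:6]#[CH:1].C[S:2][OH:9]>>CC(C)([N+](=O)[O-])[C:6](=[CH2:1])[S@@:2](C)=[O:9]`. C1-H9 and C6-S2 are the two new bonds, and O9-H9 breaks. H9 leaves O9 and ends on C1, the terminal carbon of the alkyne. S2 attaches to C6, the carbon that bears the quaternary centre with its nitro group and two methyl groups. C1-C6 is drawn triple on the left and double on the right, and S2-O9 goes from single to double. Sulfur keeps its methyl group and its oxygen throughout.

As drawn, from left to right, this step is a syn addition of a sulfenic acid to an alkyne over five centres, giving the vinyl sulfoxide.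

What do you quote when someone asks for the barrier of this one saddle point? How high is it in each kind of energy, and does the figure move with the method? Let us fix a convention before we answer: read every energy as electronic energy at ωB97M-V/def2-TZVP on geometries from B3LYP-D3(BJ)/def2-SVP in the gas phase unless the sentence names something else, and every barrier as measured from the separated molecules. Our starting figure is a barrier of 8.8 kcal/mol above the separated molecules, in electronic energy at ωB97M-V/def2-TZVP//B3LYP-D3(BJ)/def2-SVP in the gas phase.

Now walk up the ladder of energy kinds. Zero-point energy is the vibrational energy that a molecule retains even in its lowest quantum state. With that correction in place, the calculation has a barrier of 7.9 kcal/mol above the separated molecules, in electronic energy with zero-point energy at ωB97M-V/def2-TZVP//B3LYP-D3(BJ)/def2-SVP in the gas phase. Next comes enthalpy, where the saddle point carries a barrier of 7.1 kcal/mol above the separated molecules, in enthalpy at ωB97M-V/def2-TZVP//B3LYP-D3(BJ)/def2-SVP in the gas phase. What happens in free energy? Here you meet a barrier of 21.3 kcal/mol above the separated molecules, in free energy (harmonic, 1 atm) at ωB97M-V/def2-TZVP//B3LYP-D3(BJ)/def2-SVP in the gas phase. And on the geometry's own level? The barrier, counted from the separated molecules, rises by 12.5 kcal/mol when free energy (harmonic, 1 atm) takes the place of electronic energy at B3LYP-D3(BJ)/def2-SVP in the gas phase.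

Now change how the low vibrations are handled. The result is a barrier of 21.5 kcal/mol above the separated molecules, in free energy (low modes after Grimme, 1 atm) at ωB97M-V/def2-TZVP//B3LYP-D3(BJ)/def2-SVP in the gas phase. Then change the standard state. The harmonic treatment now gives a barrier of 19.4 kcal/mol above the separated molecules, in free energy (harmonic, 1 M) at ωB97M-V/def2-TZVP//B3LYP-D3(BJ)/def2-SVP in the gas phase. Its partner with the treated low modes gives a barrier of 19.6 kcal/mol above the separated molecules, in free energy (low modes after Grimme, 1 M) at ωB97M-V/def2-TZVP//B3LYP-D3(BJ)/def2-SVP in the gas phase.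

Let us go back to the bare electronic energy, hold every geometry fixed, and change the method alone. With the saddle point and the minima on both sides kept as optimised at B3LYP-D3(BJ)/def2-SVP, the barrier in electronic energy above the separated molecules in the gas phase comes to 2.2 kcal/mol at B3LYP-D3(BJ)/def2-SVP, 11.7 kcal/mol at B3LYP/6-31G(d), 3.2 kcal/mol at B3LYP-D3(BJ)/6-31G(d), 12.1 kcal/mol at ωB97X-D/6-311+G(d,p) and 8.8 kcal/mol at ωB97M-V/def2-TZVP.

What does each change look like against the geometry's own level? Take them in turn. To begin, from B3LYP-D3(BJ)/def2-SVP to B3LYP/6-31G(d)//B3LYP-D3(BJ)/def2-SVP the barrier, counted from the separated molecules, rises by 9.5 kcal/mol; both barriers are in electronic energy in the gas phase. Next, from B3LYP-D3(BJ)/def2-SVP to B3LYP-D3(BJ)/6-31G(d)//B3LYP-D3(BJ)/def2-SVP the barrier, counted from the separated molecules, moves by 1.0 kcal/mol, which counts as about the same; both barriers are in electronic energy in the gas phase. Last, from B3LYP-D3(BJ)/def2-SVP to ωB97X-D/6-311+G(d,p)//B3LYP-D3(BJ)/def2-SVP the barrier, counted from the separated molecules, rises by 9.9 kcal/mol; both barriers are in electronic energy in the gas phase.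

Where does the step lead, once the former H9 sits on C1 and S2 on C6? The geometry's level has a -14.7 kcal/mol reaction energy between the minima at the two ends of the path, in electronic energy at B3LYP-D3(BJ)/def2-SVP in the gas phase. The step shows a -23.0 kcal/mol reaction energy between the minima at the two ends of the path, in electronic energy at ωB97M-V/def2-TZVP//B3LYP-D3(BJ)/def2-SVP in the gas phase.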